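How far along its path does the saddle point of this step lie, and where does that put it among the steps of its class?

Let us start from the drawing and take the reaction exactly as it stands: `COC(=O)[C:7](/[CH:8]=[CH:5]/c1cccc(C#N)c1)=[N+:3]=[N-:4]>>COC(=O)[C:7]1=[CH:8][C@H:5](c2cccc(C#N)c2)[N:4]=[N:3]1`. Look at what sits on or next to the reacting atoms. C7 carries the methyl ester group, joined through its carbonyl carbon, and it also carries the diazo unit, N3 and N4, with the formal plus charge on N3 and the formal minus charge on N4. C7 has no hydrogen. Its third neighbour is C8, a carbon with one hydrogen. C8 is joined by a double bond to C5, which also has one hydrogen, and C5 carries the aryl group: a phenyl ring with a cyano group meta to the point of attachment.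

As drawn, from left to right, this step is a 1,5-electrocyclisation of a vinyldiazo compound to a 3H-pyrazole.

Now follow the atoms from left to right. The chain N4, N3, C7, C8, C5 has five atoms, and its two ends are N4 and C5. Those ends meet: C5-N4 forms, and that is the one new bond of the step. Nothing breaks as drawn. C5-C8 and C7-N3 each drop to a single bond, and C8-C7 rises to a double bond. N3-N4 is drawn as a double bond on both sides, and on the right the formal charges are gone. The product has a five-membered ring made of C7, C8, C5, N4 and N3. In that ring C5 holds four single bonds, to C8, to N4, to its hydrogen and to the aryl group, and it is drawn as a stereocentre. The ester group stays on C7, which now stands between N3 and C8 inside the ring. C8 and C5 each keep their hydrogen, so no hydrogen moves. The ester carbonyl and the cyano group keep their bonds as drawn. The question, then, concerns the new bond C5-N4: how far it has come at the saddle point, and how that stands beside the other steps of the class.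

A bond's progress is the share made of its change in Wiberg bond order from end to end of the path; the energies, electronic, in the gas phase, at B3LYP-D3(BJ)/def2-SVP, count from the minimum at the reactant end of the path. The step has a barrier of 28.2 kcal/mol and a reaction energy of +8.3 kcal/mol. The saddle point has C5-N4 at 2.16 Å (bond order 0.43). At the saddle point the forming bond has come 41% of its way; its class, 58 steps computed alike, has a median of 41%, with eight of ten from 38% to 43%: this step lies inside that span. Halved at the median of their reaction energies, -2.4 kcal/mol, these steps show a median of 40% at the saddle points of the half with the lower reaction energies and of 42% in the other half: in this class the bonds have come less far at the saddle points of the steps with the lower reaction energies; this step is of the half with the higher reaction energies. Three classes computed alike, in the order of their median reaction energies, each with that median and with the median of how far the bonds have come at its saddle points: a 1,3-dipolar cycloaddition of an azomethine ylide to an alkene, 258 steps: -43.0 kcal/mol, 27%; a transfer of two hydrogens from formic acid to a carbonyl group, drawn as one step, 66 steps: -17.7 kcal/mol, 42%; this step's class, 58 steps: -2.4 kcal/mol, 41%. On a next step of this step's class allow for 3 points to either side of the class's median: eight of ten or more of its steps lie within that; less far the lower that next step's reaction energy. With the geometries unchanged, a better level, ωB97M-V/def2-TZVP, gives this step a reaction energy of -1.7 kcal/mol. At ωB97M-V/def2-TZVP the median reaction energy for this step's class would be about -9 kcal/mol in place of -2.4 kcal/mol. At ωB97M-V/def2-TZVP the median reaction energy for the 1,3-dipolar cycloaddition of an azomethine ylide to an alkene would be about -52 kcal/mol in place of -43.0 kcal/mol.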